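`COC[C:5](C)=[O+:6][BH3-:8]`

C5 carries a methyl group and a methoxymethyl group and is double-bonded to O6. O6 bears a formal positive charge and is bound to B8. B8 bears a formal negative charge and holds three hydrogens, one of them H8. The reaction as drawn is `COC[C:5](C)=[O+:6][BH3-:8]>>COC[C@H:5](C)[O:6][BH2:8]`.

The step drawn here, read from left to right, is a hydride shift from boron to carbon in the Lewis adduct of a borane and a carbonyl compound.

What changes on paper? H8-C5 forms, B8-H8 breaks, and C5-O6 drops to a single bond.

What could one foresee from this? The forecaster reasoned that coordination of O6 to boron would leave C5 strongly activated toward a hydride. It reasoned that H8 would already be held next to its target, so the barrier should stay below that of a bimolecular transfer. The forecaster thought the cyclic geometry of the shift should still cost something. For the overall energy, the forecaster reasoned that the carbonyl pi bond and a weak boron-hydrogen bond would give way to a strong carbon-hydrogen bond and a strong boron-oxygen bond. The forecaster pictured the ether oxygen folding back onto boron in the product, and that contact should pull the product minimum down further.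

How high is the barrier? Unless something else is named, an energy here is an electronic energy at ωB97M-V/def2-TZVP on geometries from B3LYP-D3(BJ)/def2-SVP in the gas phase, and a barrier is counted from the reactant at its lowest located minimum. The climb from the reactant comes out as a 15.4 kcal/mol barrier in electronic energy above the reactant at its lowest located minimum at ωB97M-V/def2-TZVP//B3LYP-D3(BJ)/def2-SVP in the gas phase. The blind forecast of 11.0 kcal/mol for the barrier in electronic energy above the reactant at its lowest located minimum at ωB97M-V/def2-TZVP//B3LYP-D3(BJ)/def2-SVP in the gas phase lies 4.4 kcal/mol under the calculated value.

Where does the count start? The minimum at the reactant end of the path is a starting point of its own, and from it the calculation has a 13.5 kcal/mol barrier in electronic energy above the minimum at the reactant end of the path at ωB97M-V/def2-TZVP//B3LYP-D3(BJ)/def2-SVP in the gas phase.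

What does the level of theory do to this saddle point? Keeping the structures of the saddle point and of the minima on both sides as B3LYP-D3(BJ)/def2-SVP gave them, the barrier in electronic energy above the reactant at its lowest located minimum in the gas phase is 17.6 kcal/mol at B3LYP-D3(BJ)/def2-SVP, 17.6 kcal/mol at B3LYP/6-31G(d), 15.8 kcal/mol at PBE0-D3(BJ)/def2-TZVP, 15.8 kcal/mol at ωB97X-D/def2-TZVP and 15.4 kcal/mol at ωB97M-V/def2-TZVP.

Each of the other levels can then be held against the one that supplied the geometries. Set against B3LYP-D3(BJ)/def2-SVP, B3LYP/6-31G(d)//B3LYP-D3(BJ)/def2-SVP moves the barrier, counted from the reactant at its lowest located minimum, by 0.0 kcal/mol, which counts as about the same, both in electronic energy in the gas phase. Set against B3LYP-D3(BJ)/def2-SVP, PBE0-D3(BJ)/def2-TZVP//B3LYP-D3(BJ)/def2-SVP lowers the barrier, counted from the reactant at its lowest located minimum, by 1.8 kcal/mol, both in electronic energy in the gas phase. Likewise, set against B3LYP-D3(BJ)/def2-SVP, ωB97X-D/def2-TZVP//B3LYP-D3(BJ)/def2-SVP lowers the barrier, counted from the reactant at its lowest located minimum, by 1.8 kcal/mol, both in electronic energy in the gas phase.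

Where does the step lead? The path ends at a reaction energy of -33.5 kcal/mol in electronic energy between the minima at the two ends of the path at ωB97M-V/def2-TZVP//B3LYP-D3(BJ)/def2-SVP in the gas phase. The geometry's own level has a reaction energy of -33.3 kcal/mol in electronic energy between the minima at the two ends of the path at B3LYP-D3(BJ)/def2-SVP in the gas phase. The separate molecules show a reaction energy of -33.4 kcal/mol in electronic energy between the separate, relaxed molecules of the two sides at ωB97M-V/def2-TZVP//B3LYP-D3(BJ)/def2-SVP in the gas phase. Concerning the overall energy, the blind forecast of -40.0 kcal/mol for the reaction energy in electronic energy between the separate, relaxed molecules of the two sides at ωB97M-V/def2-TZVP//B3LYP-D3(BJ)/def2-SVP in the gas phase lies 6.6 kcal/mol under the calculated value.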